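The bonds to be made and broken can be read straight off the drawing: `CC[C@@:9](CC=O)([CH2:6]C)[S@@:2](C)=[O:8]>>CC/[C:9](CC=O)=[CH:6]\C.C[S:2][OH:8]`. H6-O8 forms, H6-C6 breaks and C9-S2 breaks. C6-C9 rises to a double bond, and S2-O8 drops to a single bond.

The step drawn here, read from left to right, is a sulfoxide syn elimination.

Go round the sulfur atom. S2 starts out bonded to C9, to a methyl carbon and to O8, and it ends bonded to the methyl carbon and O8 alone. H6 starts on C6, a carbon of one of the two ethyl arms on C9, and ends on O8. The other ethyl arm and the side chain with the aldehyde group stay on C9. One molecule becomes two: `C/C=C(\CC)CC=O` and `CSO`.

Three questions stay open. How high is the saddle point of this step at the level that found it? What do other levels give for the same structures? And how far apart do the two sides of the reaction lie at each of them?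

The saddle point and the minima on both sides were optimised at B3LYP-D3(BJ)/def2-SVP, and the other levels named below are single points on those structures. The level is B3LYP-D3(BJ)/def2-SVP in the gas phase, the energies are given in electronic energy and a barrier is counted from the reactant at its lowest located minimum, unless something else is named.

The climb to the saddle point comes out as a 20.9 kcal/mol barrier in electronic energy above the reactant at its lowest located minimum at B3LYP-D3(BJ)/def2-SVP in the gas phase. With only the basis set in the name changed, the same saddle point carries a 24.2 kcal/mol barrier in electronic energy above the reactant at its lowest located minimum at B3LYP-D3(BJ)/6-31G(d)//B3LYP-D3(BJ)/def2-SVP in the gas phase. With both parts of the name changed, the calculation arrives at a 32.1 kcal/mol barrier in electronic energy above the reactant at its lowest located minimum at ωB97X-D/def2-TZVP//B3LYP-D3(BJ)/def2-SVP in the gas phase.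

Now the two sides of the drawn step, the one molecule on the left and the two on the right. The level of the structures gives a reaction energy of 10.1 kcal/mol in electronic energy between the separate, relaxed molecules of the two sides at B3LYP-D3(BJ)/def2-SVP in the gas phase. The next single point returns a reaction energy of 12.9 kcal/mol in electronic energy between the separate, relaxed molecules of the two sides at B3LYP-D3(BJ)/6-31G(d)//B3LYP-D3(BJ)/def2-SVP in the gas phase. The last one yields a reaction energy of 14.5 kcal/mol in electronic energy between the separate, relaxed molecules of the two sides at ωB97X-D/def2-TZVP//B3LYP-D3(BJ)/def2-SVP in the gas phase.

Back to the saddle point, and to the gap between the barriers of this one step. From B3LYP-D3(BJ)/def2-SVP to B3LYP-D3(BJ)/6-31G(d)//B3LYP-D3(BJ)/def2-SVP the barrier, counted from the reactant at its lowest located minimum, rises by 3.3 kcal/mol; both barriers are in electronic energy in the gas phase. For the last of the three names, from B3LYP-D3(BJ)/def2-SVP to ωB97X-D/def2-TZVP//B3LYP-D3(BJ)/def2-SVP the barrier, counted from the reactant at its lowest located minimum, rises by 11.2 kcal/mol; both barriers are in electronic energy in the gas phase.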